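In `CC(=O)/[CH:6]=[N+:8](/C)[O-:4]` an acetyl group sits on C6, which is double-bonded to N8, and N8 carries a methyl group and O4, with a formal positive charge on N8 and a formal negative charge on O4. In `C/[CH:1]=[CH:3]/OC(F)(F)F` C1 bears a methyl group and C3 bears the trifluoromethoxy group. The whole step is drawn as `CC(=O)/[CH:6]=[N+:8](/C)[O-:4].C/[CH:1]=[CH:3]/OC(F)(F)F>>CC(=O)[C@H:6]1[N:8](C)[O:4][C@@H:3](OC(F)(F)F)[C@@H:1]1C`.

As drawn, from left to right, this step is a 1,3-dipolar cycloaddition of a nitrone to an alkene.

Two bonds form, C6-C1 and O4-C3. C6-N8 drops to a single bond, and C1-C3 drops to a single bond. The product `CC(=O)[C@H:6]1[N:8](C)[O:4][C@@H:3](OC(F)(F)F)[C@@H:1]1C` holds a ring of five atoms.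

The forecaster reasoned that the acetyl group should lower the nitrone orbital that accepts electrons. It reasoned that the ether oxygen should raise the donor orbital of the alkene, and it judged that the trifluoromethyl group would make that alkene a weaker donor. The forecaster thought that the methyl group on C1 would add a further hindrance. It judged the pair only mildly matched, and it expected a barrier to suit such a pair. For the step as a whole, the forecaster reasoned that turning two pi bonds into two sigma bonds should carry the reaction downhill. It thought that the lost conjugation of the nitrone with the acetyl group would trim the gain, and it thought that three adjacent substituted ring carbons would trim it further.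

What, then, does "the barrier" of this step mean? The level is ωB97M-V/def2-TZVP//B3LYP-D3(BJ)/def2-SVP in the gas phase, the energies are given in electronic energy and a barrier is counted from the separated molecules, unless something else is named. The transition state in question is the endo one, with the acetyl carbonyl group s-trans to the C6-N8 double bond. Endo and exo go by the alkene's methyl group here, and not by its ether group. The calculation arrives at a barrier of 13.8 kcal/mol at ωB97M-V/def2-TZVP//B3LYP-D3(BJ)/def2-SVP in the gas phase, in electronic energy, above the separated molecules. The blind forecast of 14.0 kcal/mol for the barrier in electronic energy above the separated molecules at ωB97M-V/def2-TZVP//B3LYP-D3(BJ)/def2-SVP in the gas phase lies 0.2 kcal/mol over the calculated value and counts as a hit.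

A second number belongs to the same saddle point. The step also has a barrier of 18.7 kcal/mol at ωB97M-V/def2-TZVP//B3LYP-D3(BJ)/def2-SVP in the gas phase, in electronic energy, above the complex of the two partners. Counted from the complex of the two partners the barrier in electronic energy at B3LYP-D3(BJ)/def2-SVP in the gas phase is 6.9 kcal/mol higher than counted from the separated molecules. The depth of the complex is no sharp number here: in a double-zeta basis close partners borrow each other's basis functions, and that lowers both the complex and the transition state by a few kcal/mol against the separated molecules.

The next variable is the level of theory, with the geometries left as they are. On the geometries optimised at B3LYP-D3(BJ)/def2-SVP, the saddle point's and those of the minima on both sides, the barrier in electronic energy above the separated molecules in the gas phase comes to 9.4 kcal/mol at B3LYP-D3(BJ)/def2-SVP, 14.8 kcal/mol at B3LYP-D3(BJ)/def2-TZVP, 8.3 kcal/mol at PBE0-D3(BJ)/def2-SVP, 14.0 kcal/mol at ωB97X-D/6-311+G(d,p) and 13.8 kcal/mol at ωB97M-V/def2-TZVP. Each of these can also be read as a shift. With B3LYP-D3(BJ)/def2-SVP as the reference, B3LYP-D3(BJ)/def2-TZVP//B3LYP-D3(BJ)/def2-SVP gives a barrier, counted from the separated molecules, that is 5.4 kcal/mol higher, in electronic energy in the gas phase. In the same way, with B3LYP-D3(BJ)/def2-SVP as the reference, ωB97X-D/6-311+G(d,p)//B3LYP-D3(BJ)/def2-SVP gives a barrier, counted from the separated molecules, that is 4.6 kcal/mol higher, in electronic energy in the gas phase. The remaining case runs the other way: with B3LYP-D3(BJ)/def2-SVP as the reference, PBE0-D3(BJ)/def2-SVP//B3LYP-D3(BJ)/def2-SVP gives a barrier, counted from the separated molecules, that is 1.1 kcal/mol lower, in electronic energy in the gas phase.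

The continuum media come last. At B3LYP-D3(BJ)/def2-SVP, in electronic energy, a conductor-like polarizable continuum model of acetonitrile in place of the gas phase raises the barrier, counted from the separated molecules, by 2.1 kcal/mol. Under the second model of that medium, at B3LYP-D3(BJ)/def2-SVP, in electronic energy, the SMD (solvation model based on density) continuum model of acetonitrile in place of the gas phase raises the barrier, counted from the separated molecules, by 2.0 kcal/mol. At B3LYP-D3(BJ)/def2-SVP, in electronic energy, a conductor-like polarizable continuum model of toluene in place of the gas phase raises the barrier, counted from the separated molecules, by 1.2 kcal/mol. For the other model of that medium, at B3LYP-D3(BJ)/def2-SVP, in electronic energy, the SMD (solvation model based on density) continuum model of toluene in place of the gas phase raises the barrier, counted from the separated molecules, by 1.9 kcal/mol.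

The step leads to the ring. The path shows a -33.6 kcal/mol reaction energy at ωB97M-V/def2-TZVP//B3LYP-D3(BJ)/def2-SVP in the gas phase, in electronic energy, between the minima at the two ends of the path. The same path also shows a -25.9 kcal/mol reaction energy at B3LYP-D3(BJ)/def2-SVP in the gas phase, in electronic energy, between the minima at the two ends of the path. The two sides show a -38.6 kcal/mol reaction energy at ωB97M-V/def2-TZVP//B3LYP-D3(BJ)/def2-SVP in the gas phase, in electronic energy, between the separate, relaxed molecules of the two sides. The blind forecast of -30.0 kcal/mol for the reaction energy in electronic energy between the separate, relaxed molecules of the two sides at ωB97M-V/def2-TZVP//B3LYP-D3(BJ)/def2-SVP in the gas phase lies 8.6 kcal/mol over the calculated value.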